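Look at the reactant `N/[N:2]=[C:1](\O)[CH:3](N)[CH:8]=O` with me and read off what sits where. C3 is the crowded crossroads of the drawing: it carries an amino group, the formyl carbon C8 and the link to C1. C1 bears a hydroxyl group and is doubly bonded to N2, and N2 carries an amino group of its own. Now look at the product `N[N:2]([CH:8]=O)/[C:1](O)=[CH:3]/N`. What has moved? The formyl group. C8-N2 forms and C3-C8 breaks. On the drawing C3-C1 rises to a double bond and C1-N2 drops to a single bond. The reacting atoms C3, C1, N2 and C8 close a ring of four atoms at the transition state.

What would you expect from the drawings alone? A forecaster who saw only the structures reasoned that the carbonyl oxygen makes C8 electrophilic. It reasoned that the lone pair on N2 should therefore start bonding to C8 while the old bond to C3 was only stretched, so that C8-N2 would change before C3-C8. The forecaster pictured the cleavage as coming afterwards, so that the path would run in two stages around its one transition state. The forecaster thought that a four-centre migration of an acyl group should be costly, and that the amino groups and the hydroxyl group should ease the cost. The forecaster assumed that the product should lie below the reactant, so that the transition state would sit in the middle of the path, and it guessed a barrier on that reasoning.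

Now we walk the path from the reactant end. Two conventions come along with us: the level is B3LYP-D3(BJ)/def2-SVP in the gas phase and the energies are given in electronic energy, unless something else is named; a barrier is counted from the minimum at the reactant end of the path. Likewise, bond orders are Wiberg bond orders in the IAO basis and charges are IAO charges.

Where do C8 and N2 stand on the way up? Keep your eye on the formyl carbon and its two partners: at 25% of the stretch of the path in which the bonds change the electronic energy at B3LYP-D3(BJ)/def2-SVP in the gas phase is 31.2 kcal/mol above the minimum at the reactant end of the path, with C8-N2 at 1.93 Å (bond order 0.33), C3-C8 at 1.63 Å (0.84).

Where is the top? The transition state comes at 44% of the stretch of the path in which the bonds change. The climb to it comes out as a 40.8 kcal/mol barrier in electronic energy above the minimum at the reactant end of the path at B3LYP-D3(BJ)/def2-SVP in the gas phase. Beside it stands a 41.4 kcal/mol barrier in electronic energy above the minimum at the reactant end of the path at ωB97M-V/def2-TZVP//B3LYP-D3(BJ)/def2-SVP in the gas phase. On the height, the blind forecast of 36.0 kcal/mol for the barrier in electronic energy above the minimum at the reactant end of the path at B3LYP-D3(BJ)/def2-SVP in the gas phase came out 4.8 kcal/mol too low. As for the place of the saddle point, the blind forecast that the transition state would be central holds: judged by how far the bond changes have come, the transition state is central.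

Next, look beyond the top at the same two bonds, and ask what still ties C8 to C3: at 75% of the stretch of the path in which the bonds change the electronic energy at B3LYP-D3(BJ)/def2-SVP in the gas phase is 20.9 kcal/mol above the minimum at the reactant end of the path, with C8-N2 at 1.43 Å (bond order 1.01), C3-C8 at 2.43 Å (0.09).

Do the two bonds change one after the other? Each has its own midpoint in the calculation: C8-N2 is half changed at 39% of the stretch of the path in which the bonds change, and C3-C8 is half changed at 48% of that stretch. The sequence: the blind forecast that C8-N2 would change before C3-C8 along the path has the numbers leaning in its favour: they put C8-N2 ahead, though not by enough on every measure for a firm call. The forecast that the path would run in two stages does not hold: along the path the bonds change in one stage.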